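Take nothing on trust, and begin with what is drawn: `COC[NH2+:8][BH3-:1].C[C:2](CF)=[O:3]>>COC[NH:8][BH2:1].C[C@@H:2](CF)[OH:3]`. On the left, N8 carries a methoxymethyl group, the hydrogen H8, one other hydrogen and the boron B1. B1 carries H1 and two other hydrogens. N8 is drawn with a positive formal charge and B1 with a negative one, and on the right both are neutral. In the partner, C2 carries a methyl group and a fluoromethyl group and is double-bonded to O3. The step drawn here, read from left to right, is a transfer of two hydrogens from an amine borane to a carbonyl group.

The drawing fixes the bookkeeping. H8-O3 and H1-C2 form; H8-N8 and B1-H1 break, and C2-O3 drops to a single bond. So H8 passes from N8 to O3, and H1 passes from B1 to C2. The drawing is silent on timing and on height, and those are the things to test. Two conventions come first. Energies are given in electronic energy at B3LYP-D3(BJ)/def2-SVP in the gas phase and a barrier is counted from the complex of the two partners, unless something else is named. The bond orders are of Wiberg's kind, in the IAO basis.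

On the climb, how far does H8 stand from O3, and H1 from C2? In the calculation, the point at 25% of the stretch of the path in which the bonds change has an electronic energy at B3LYP-D3(BJ)/def2-SVP in the gas phase of 10.7 kcal/mol above the complex of the two partners, with 1.48 Å for H8-O3 (bond order 0.19), 1.60 Å for H1-C2 (0.22), 1.07 Å for H8-N8 (0.70), 1.27 Å for B1-H1 (0.71).

Where does the transition state lie? The transition state lies at 33% of the stretch of the path in which the bonds change. How high is that saddle point? Computed, the step has a barrier of 11.7 kcal/mol above the complex of the two partners, in electronic energy at B3LYP-D3(BJ)/def2-SVP in the gas phase. Beside it, the calculation has a barrier of 14.4 kcal/mol above the complex of the two partners, in electronic energy at ωB97M-V/def2-TZVP//B3LYP-D3(BJ)/def2-SVP in the gas phase.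

Now the timing, one hydrogen at a time. Does H8 leave N8 as it reaches O3, or does one of these two bonds run ahead? Along the path H8-O3 and H8-N8 change together. Do those two stand level at the transition state? H8-O3 and H8-N8 are about equally far along at the transition state. And what of the pair at H1, B1-H1 and H1-C2? B1-H1 and H1-C2 are about equally far along at the transition state. Can B1-H1 be set against H8-N8 as well? B1-H1 is further along than H8-N8 at the transition state. How much of the change in bond order has been made at the saddle point? The four forming and breaking bonds have made 36% of their change in bond order at the transition state, on average: by that measure (under 40% early, over 60% late) it is early; where it lies on the way, in per cent of the stretch, is another measure. The path runs in one stage.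

What is left of H8-N8 and B1-H1 on the far side of the saddle point? Along the computed path, the point at 97% of the stretch of the path in which the bonds change has an electronic energy at B3LYP-D3(BJ)/def2-SVP in the gas phase of 9.8 kcal/mol below the complex of the two partners, with 0.97 Å for H8-O3 (bond order 0.81), 1.11 Å for H1-C2 (0.86), 1.96 Å for H8-N8 (0.07), 1.93 Å for B1-H1 (0.07). The point at 97% of that stretch is not the path's end: its energy stands 5.4 kcal/mol above the minimum at the product end of the path. The calculation gives a reaction energy of -15.2 kcal/mol between the minima at the two ends of the path, in electronic energy at B3LYP-D3(BJ)/def2-SVP in the gas phase.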